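`COC(=O)[CH:2]=[N+:8]=[N-:3].COC[CH:4]=[CH2:9]`

Student: When somebody quotes the barrier of this cycloaddition, which number is meant?

Tutor: Look at the ring of atoms in which the bonds change. At the transition state the reacting atoms C2, N8, N3, C9 and C4 form a ring of five atoms, with the ester carbonyl group s-trans to the C2-N8 double bond. The diazo compound `COC(=O)[CH:2]=[N+:8]=[N-:3]` brings C2, N8 and N3, with the ester group on C2. The alkene `COC[CH:4]=[CH2:9]` brings C4, which bears the methoxymethyl group, and the methylene end C9. Two bonds form: C2-C4 forms and N3-C9 forms. C4-C9 drops to a single bond, and so does C2-N8. The outcome is `COC[C@@H:4]1[C@@H:2](C(=O)OC)[N:8]=[N:3][CH2:9]1`, whose ester and methoxymethyl groups stand on neighbouring ring carbons.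

That is a single saddle point. From where is its height counted? With which method is it evaluated? In which surroundings? Each question has to be settled before a number means anything. The convention for what comes next is this: barriers are counted from the separated molecules; unless something else is named they are given in electronic energy, in the gas phase, at ωB97M-V/def2-TZVP//B3LYP-D3(BJ)/def2-SVP.

Under that convention the saddle point stands at a barrier of 18.1 kcal/mol in electronic energy above the separated molecules at ωB97M-V/def2-TZVP//B3LYP-D3(BJ)/def2-SVP in the gas phase.

Now the starting point of the count. Is there a second place from which to begin? The two molecules can meet before any bond changes. For that starting point the calculation finds a barrier of 23.0 kcal/mol in electronic energy above the complex of the two partners at ωB97M-V/def2-TZVP//B3LYP-D3(BJ)/def2-SVP in the gas phase. How far apart do the two zeros lie at the level of the geometry itself? There, counted from the complex of the two partners the barrier in electronic energy at B3LYP-D3(BJ)/def2-SVP in the gas phase is 8.5 kcal/mol higher than counted from the separated molecules. The depth of the complex is no sharp number here: in a double-zeta basis close partners borrow each other's basis functions, and that lowers both the complex and the transition state by a few kcal/mol against the separated molecules.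

Next, the method. The geometries stay untouched and only the energy is evaluated again: with the saddle point and the minima on both sides kept as optimised at B3LYP-D3(BJ)/def2-SVP, the barrier in electronic energy above the separated molecules in the gas phase comes to 12.6 kcal/mol at B3LYP-D3(BJ)/def2-SVP, 15.9 kcal/mol at ωB97X-D/def2-SVP, 20.2 kcal/mol at ωB97X-D/def2-TZVP and 18.1 kcal/mol at ωB97M-V/def2-TZVP. Taking the geometry's own level as reference, set against B3LYP-D3(BJ)/def2-SVP, ωB97X-D/def2-SVP//B3LYP-D3(BJ)/def2-SVP raises the barrier, counted from the separated molecules, by 3.3 kcal/mol, both in electronic energy in the gas phase. Likewise, set against B3LYP-D3(BJ)/def2-SVP, ωB97X-D/def2-TZVP//B3LYP-D3(BJ)/def2-SVP raises the barrier, counted from the separated molecules, by 7.6 kcal/mol, both in electronic energy in the gas phase.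

Finally the surroundings, with two continuum models on hand. For the first of them, going from the gas phase to a conductor-like polarizable continuum model of toluene at B3LYP-D3(BJ)/def2-SVP, in electronic energy, raises the barrier, counted from the separated molecules, by 1.1 kcal/mol. For the second, going from the gas phase to a conductor-like polarizable continuum model of acetonitrile at B3LYP-D3(BJ)/def2-SVP, in electronic energy, raises the barrier, counted from the separated molecules, by 2.1 kcal/mol.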